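`C[c:4]1o[c:3](C)[cH:2][cH:5]1.c1coc([CH:6]=[O:9])n1>>C[C@@:4]12O[C@@:3](C)([CH:2]=[CH:5]1)[O:9][C@H:6]2c1ncco1`

`C[c:4]1o[c:3](C)[cH:2][cH:5]1.FC(F)[CH:6]=[O:9]>>C[C@:4]12O[C@:3](C)([CH:2]=[CH:5]1)[O:9][C@@H:6]2C(F)F`

The two reactions drawn here belong to one class: read from left to right, each is a hetero-Diels-Alder reaction of a diene with a heterodienophile.

Both reactions start from the same diene, a furan that carries a methyl group on each of the two ring carbons bonded to the ring oxygen; these two carbons are C3 and C4, and C2 and C5 are the ring carbons between them. Both heterodienophiles are aldehydes, and in each the carbonyl carbon is C6 and the carbonyl oxygen O9. Two bonds form in each reaction: C4-C6 joins one diene terminus to the carbonyl carbon, and C3-O9 joins the other terminus to the carbonyl oxygen. C6-O9 drops to a single bond, C4-C5 and C2-C3 each drop to a single bond, and C5-C2 rises to a double bond. The one group that is changed sits on C6, an atom that gains a bond: the oxazol-2-yl member has there a five-membered ring with one oxygen and one nitrogen, attached through the carbon between them, and the difluoromethyl member a carbon bearing two fluorines and one hydrogen. Each product is bicyclic: C3, C2, C5, C4, C6 and O9 form a ring of six atoms, and the former furan oxygen bridges C3 and C4.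

Each structure is optimised at B3LYP-D3(BJ)/def2-SVP, and the harmonic frequencies are computed on it at the same level; the barriers are given at B3LYP-D3(BJ)/def2-SVP, in the gas phase, all of them; which barrier is the lower is said only for gaps over 1.0 kcal/mol; either member's barrier starts from the separated molecules; for the free energies every molecule counts as an ideal gas at 1 atm and 298.15 K; at the saddle point the two molecules move as one: of two molecules' translation and rotation only one molecule's is left, and the free energy counts that loss where the electronic energy does not.

In electronic energy the calculation gives 16.7 kcal/mol for the oxazol-2-yl member and 10.9 kcal/mol for the difluoromethyl member: the two lie 5.8 kcal/mol apart, and the difluoromethyl member has the lower barrier.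

The oxazol-2-yl member comes to a barrier of 31.3 kcal/mol in free energy, the difluoromethyl member to one of 26.2 kcal/mol; the gap is 5.1 kcal/mol, and the lower barrier is the difluoromethyl member's.

The oxazol-2-yl member's barrier moves by +14.6 kcal/mol from electronic energy to free energy, the difluoromethyl member's by +15.3 kcal/mol; the gap between the two, counted as the difluoromethyl member's barrier less the oxazol-2-yl member's, changes from -5.8 kcal/mol to -5.1 kcal/mol, by 0.7 kcal/mol.

Among 1,481 counted pairs that 1,344 reactions of the class form, a single barrier moves by a median of 15.5 kcal/mol, the gap of a pair by a median of 0.4 kcal/mol, signs left aside; eight of ten gaps stay within 0.9 kcal/mol; where the gap is called in electronic energy, in 1,091 pairs, the order holds in free energy in 1,009, turns in 2 and is too close to call in 80; the class's count takes in this pair too.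

With a further pair of the class in view, carry the gap over from electronic energy to free energy unchanged and allow 0.9 kcal/mol, which covers eight cases of ten; a barrier by itself moves by 15.5 kcal/mol in the median, at least twice as far as a gap (0.4 kcal/mol); how true the harmonic treatment is lies outside these numbers.

Worked on this pair: a move of 0.7 kcal/mol, within the allowance of 0.9 kcal/mol; the order of the two holds, with the difluoromethyl member the lower in electronic energy as in free energy.

How often such an estimate holds was counted on some computed cases of the class; for further cases it may hold less often.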